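The bonds to be made and broken are read from the reaction as drawn: `c1cc([C:8]([CH:3]=[C:7]=[O:4])=[O:9])co1.C[C:1]#[CH:10]>>C[c:1]1[o:9][c:8](-c2ccoc2)[cH:3][c:7](=[O:4])[cH:10]1`. The step drawn here, read from left to right, is a [4+2] cycloaddition of an alpha-oxoketene with an alkyne to a 4H-pyran-4-one. The left side holds two molecules. The ketene unit of `c1cc([C:8]([CH:3]=[C:7]=[O:4])=[O:9])co1` is the chain O4, C7, C3, with a hydrogen on C3; the ketone group attached at C3 consists of C8 and O9, and C8 bears a furan ring. Its partner `C[C:1]#[CH:10]` is propyne, whose triple bond is C1-C10; C1 carries the methyl group and C10 a hydrogen. The right side holds one molecule, `C[c:1]1[o:9][c:8](-c2ccoc2)[cH:3][c:7](=[O:4])[cH:10]1`, with a six-membered ring of five carbons and one oxygen running through C1, O9, C8, C3, C7 and C10, and with O4 outside the ring on C7. Two new bonds join the molecules: O9-C1 forms between the ketone oxygen and the methyl-bearing alkyne carbon, and C7-C10 forms between the ketene carbon and the alkyne carbon that bears hydrogen. The drawing shows no pair of atoms losing its bond altogether. Written with localised bonds, the ring has these changes: O9-C8 drops to a single bond, C3-C7 drops to a single bond, and C8-C3 rises to a double bond. C1-C10, triple on the left, is double on the right. In this class two molecules become one; geometries, harmonic frequencies and energies are all computed at B3LYP-D3(BJ)/def2-SVP in the gas phase; each reaction energy is the difference between the separate, relaxed molecules of the two sides: what the product side has, less what the reactant side has. This step's reaction energy is -64.1 kcal/mol in electronic energy and -58.5 kcal/mol with zero-point energy: a correction of +5.6 kcal/mol. Every vibration keeps some energy even at absolute zero, its zero-point energy; two molecules end as one, so free motion has turned into further vibrations, and the product side holds more zero-point energy. Whatever the class, over 22,029 computed steps in which two molecules become one, the largest with 28 non-hydrogen atoms, +4.5 kcal/mol is the median correction, and from +3.4 kcal/mol to +5.6 kcal/mol lie four in five; for a step whose class is not counted, that gives: electronic reaction energy plus 4.5 kcal/mol, margin 1.1 kcal/mol. That count is mostly of cycloadditions, though, and a whole class of any kind can lie outside its margin. Counting this class alone, 277 steps give a median correction of +5.6 kcal/mol, four in five between +5.1 kcal/mol and +6.2 kcal/mol; this step lies inside that range. The class's rule gives a further step's reaction energy with zero-point energy as its electronic reaction energy plus 5.6 kcal/mol, give or take 0.6 kcal/mol, as far as that range reaches from the median; neither margin says how accurate a reaction energy is at this level: each measures the spread of the correction. The coarser rule, worked on this step, gives -59.6 kcal/mol where the calculation has -58.5 kcal/mol: 1.1 kcal/mol apart, inside the coarser rule's margin of 1.1 kcal/mol. The class's rule on this step: -64.1 kcal/mol plus 5.6 kcal/mol gives -58.5 kcal/mol, which is the computed value to the tenth; the nearer estimate is the class's.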